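`FC(F)(F)[C@H](O)[CH2:3][N:6]([CH3:1])[C:5](=[O:2])[c:4]1ncc(cc1N)S(c1ccc(cc1)F)(=O)=O`
`c12ccccc1c(ccc2)-c1n[c:11](C)[c:7](s1)[C:9]([N:8]([CH2:10]c1nn(cc1)C)[CH3:12])=[O:13]`

A pyridine ring at C4 stands on the carbonyl carbon C5 of compound P, `FC(F)(F)[C@H](O)[CH2:3][N:6]([CH3:1])[C:5](=[O:2])[c:4]1ncc(cc1N)S(c1ccc(cc1)F)(=O)=O`, and N6 carries the methyl C1 and the methylene C3, which leads to a carbon bearing hydroxyl and trifluoromethyl. A thiazole ring at C7 stands on the carbonyl carbon C9 of compound Q, `c12ccccc1c(ccc2)-c1n[c:11](C)[c:7](s1)[C:9]([N:8]([CH2:10]c1nn(cc1)C)[CH3:12])=[O:13]`, and N8 carries the methyl C12 and the methylene C10, which leads to a methylpyrazole ring. In each the step is a rotation about the carbon-nitrogen bond in a tertiary amide. At the moving part the drawings read alike: a carbonyl carbon with an aromatic ring on it, and a nitrogen with a methyl and a methylene on it. Which of these faces the oxygen at each end of the path? Behind energies and coordinates stands the neural network potential OrbMol v2. The drawings part at the neighbouring atoms. C4 sits between the pyridine nitrogen and a ring carbon bearing an amino group, whereas C7 sits between the thiazole sulfur and C11, which bears a methyl. C3 begins an open chain with its hydroxyl on the next carbon, whereas C10 is attached directly to the pyrazole ring. The molecules differ in more than the groups next to the axis. Out on the rings, the pyridine of compound P carries a sulfonyl group joined to a fluorophenyl ring, and the thiazole of compound Q carries a naphthyl group on the carbon between its sulfur and its nitrogen.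

Compound P comes first, with O2 as the atom against which each side is read. The side of O2 of compound P is held by C3 in the form it leaves and by C1 in the form it reaches. C5-N6 of compound P is 1.35 Å in the form it leaves, 1.42 Å at the transition state and 1.35 Å in the form it reaches. N6-C3 of compound P turns as well on the way, and the group joined through C5-C4 of compound P turns as well.

The same reading for compound Q starts at O13. C10 and C12 of compound Q trade places: C10 is on the side of O13 in the form it leaves, C12 in the form it reaches. At the transition state C10 and C12 of compound Q straddle the carbonyl plane and lean toward O13. Torsion angles give this passage, read from the oxygen through the axis to each substituent. The torsion angle O13-C9-N8-C12 of compound Q moves from about 160° through 64° at the saddle to about 0°, and the torsion angle O13-C9-N8-C10 of compound Q reads -65° at the saddle, against about 0° in the form it leaves and about -150° in the form it reaches. Next come the bonds of the amide group itself. C9-N8 of compound Q reads 1.44 Å at the transition state, against 1.36 Å in the form it leaves and 1.37 Å in the form it reaches. C9-O13 of compound Q reads 1.21 Å in the transition structure, against 1.22 Å in the form it leaves and 1.22 Å in the form it reaches. The angle sum tells how far N8 leaves the plane of its substituents. In the form it leaves the sum of the three bond angles at N8 of compound Q is 358°, at the transition state about 340°, in the form it reaches 353°. The ring on carbon closes the account, with the thiazole carbon C7 as the link. A turn about C7-C9 of compound Q comes with the motion. The twist about C7-C9 (zero when flat) of compound Q moves from about 40° through about 0° at the transition state to about 50°. C9-C7 of compound Q is 1.49 Å in the form it leaves, 1.46 Å in the transition structure and 1.49 Å in the form it reaches.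

The potential imitates ωB97M-V/def2-TZVPD. Along both paths the atoms keep all their bonds, and the labelled atoms change only their places. Each molecule has a single located transition state here, and more may exist. The carbon bearing the hydroxyl in compound P keeps its configuration from start to end. Gas-phase electronic energy is meant, measured from the starting minimum. Along these paths the computation returns a climb of 18.6 kcal/mol to the saddle point for compound P and a 12.8 kcal/mol barrier for compound Q. A single starting conformer stands behind each barrier. End minus start of compound P comes to 0.1 kcal/mol, and the two count as level, and the end minus the start of compound Q comes to 0.7 kcal/mol, and the two count as level. From compound Q to compound P the barrier goes up by 5.8 kcal/mol.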